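`N[C@H]1CC[C@@H](C[NH:8][C:6](=O)[C@@H:4]2CC[CH2:3][N:2]2[C:7](=[O:1])[C@H:5]2COc3ccccc3O2)CC1`

The part that moves is the bond C7-N2, which joins the carbonyl carbon C7, bearing O1 and the benzodioxane carbon C5, to the nitrogen of a five-membered ring: `N[C@H]1CC[C@@H](C[NH:8][C:6](=O)[C@@H:4]2CC[CH2:3][N:2]2[C:7](=[O:1])[C@H:5]2COc3ccccc3O2)CC1`. No bond forms or breaks: this is a rotation about the bond from carbon to nitrogen in a tertiary amide. The ring carbons C3 and C4 both stand on N2, and C4 carries a secondary amide whose carbonyl carbon is C6 and whose nitrogen holds H8. The neural network potential OrbMol v2 yielded both geometries and energies.

The forecaster, given only the drawing and the motion, began from the partial double bond of C7-N2, which had to be broken. It placed O1 at the start on the side of C4 and judged that H8 could reach back to O1 and close a compact hydrogen-bonded ring, a real stabilisation in the gas phase. At the end it saw O1 facing C3 and the benzodioxane pressed against the substituted ring carbon C4. The direct contact with O1 was lost there, though H8 might partly recover on a ring oxygen of the dioxane, and the end was therefore judged higher, but only modestly. For the barrier it started from a plain tertiary amide and added a little for the electron-withdrawing oxygen on C5 and for the lost hydrogen bond. It then took much of that back, reasoning that H8 could donate to the pyramidalising N2 at the saddle. With resonance gone there, it also pictured the axis stretching clearly.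

The zero is the starting form, in gas-phase electronic energy, where nothing else is named. The path passes through a saddle point 18.4 kcal/mol above the start in electronic energy and carries a free energy barrier of 17.3 kcal/mol at 298 K (low modes treated after Grimme). The path was followed from one starting conformer. For the barrier in electronic energy the guess was 18.0 kcal/mol, 0.4 kcal/mol too low. The potential was fitted to ωB97M-V with def2-TZVPD. The step ends 7.9 kcal/mol above its start in electronic energy. In free energy at 298 K, the end minus the start is 7.0 kcal/mol. On the end minus the start in electronic energy the forecaster offered 2.5 kcal/mol, which is 5.4 kcal/mol too low.

The geometry begins with the two ring carbons on N2. In the first minimum C4 stands on the side of O1, and in the second minimum C3 does. At the transition state the torsion O1-C7-N2-C3 comes to 53°; it is about 180° in the first minimum and about 0° in the second minimum. The torsion angle O1-C7-N2-C4 passes from about 5° through -65° in the transition structure to about -165°. At the transition state both groups on N2 lean toward O1, one on each face of the carbonyl plane. C7-N2 goes from 1.35 Å in the first minimum to 1.43 Å at the saddle point and to 1.36 Å in the second minimum. For the axis at the saddle point the forecast came to 1.44 Å, 0.01 Å too long. The remaining bonds at the carbonyl carbon complete the frame. In the first minimum C7-O1 is 1.22 Å, at the transition state 1.20 Å, in the second minimum 1.22 Å, and in the first minimum C7-C5 is 1.53 Å, at the saddle point 1.52 Å, in the second minimum 1.53 Å. The amide on C4 follows its own course through the turn. The distance H8···O1 is 2.0 Å in the first minimum, 3.7 Å at the saddle and 5.7 Å in the second minimum. C6-C4 turns as well on the way. The angle sum at N2 reads about 330° at the saddle point, against 360° in the first minimum and 359° in the second minimum. Just one of the two ways over the top was calculated.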